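Reacting atoms and what they carry, as drawn: `N#CC[C:8](CC#N)=[S+:6][O-:7].C[C:1]#[CH:2]>>C[C:1]1=[CH:2][O:7][S:6][C:8]1(CC#N)CC#N`. The step drawn here, read from left to right, is a 1,3-dipolar cycloaddition of a sulfine (a thiocarbonyl oxide) to an alkyne.

C8 of the sulfine `N#CC[C:8](CC#N)=[S+:6][O-:7]` carries two identical cyanomethyl groups, each a methylene with a cyano group at its end, and it is doubly bonded to S6. S6 has a formal plus charge and holds O7, which has a formal minus charge. The partner `[CH:2]#[C:1]C` is propyne, a terminal alkyne: C1 carries a methyl group, C2 carries one hydrogen, and C1-C2 is a triple bond. The product `C[C:1]1=[CH:2][O:7][S:6][C:8]1(CC#N)CC#N` is a neutral molecule with a ring of five atoms, running C1, C2, O7, S6, C8 and back to C1. Two bonds are new on this side: C8-C1 forms at the methyl-bearing alkyne carbon, and O7-C2 forms at the hydrogen-bearing one. No bond is gone outright. C8-S6 drops to a single bond, and C1-C2 is a double bond on the product side. C8 has four neighbours there: S6, C1 and the two methylene carbons. The formal charges on S6 and O7 are gone.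

The comparison is of electronic energies in the gas phase; one set of geometries, optimised at B3LYP-D3(BJ)/def2-SVP, serves both levels; each reaction energy is taken between the separate, relaxed molecules of the two sides. This step's reaction energy is -54.2 kcal/mol at B3LYP/def2-SVP and -62.9 kcal/mol at B3LYP-D3(BJ)/def2-SVP; that is a shift of -8.7 kcal/mol. Among the 679 steps counted for this class, the shift has a median of -8.7 kcal/mol, eight of ten from -10.6 kcal/mol to -6.5 kcal/mol; this step, one of those counted, lies inside that span. Given a further step of the class, take 8.7 kcal/mol off its reaction energy at B3LYP/def2-SVP to estimate the one at B3LYP-D3(BJ)/def2-SVP, allowing 2.2 kcal/mol, as far as that span reaches from the median; such a margin covers the move from one level to the other and says nothing of the error left at the second. On this step -54.2 kcal/mol less 8.7 kcal/mol gives -62.9 kcal/mol, which is the value computed at B3LYP-D3(BJ)/def2-SVP to the tenth. A basis as small as def2-SVP describes oxidised sulfur poorly. With the geometries unchanged, a better level, ωB97M-V/def2-TZVP, gives this step a reaction energy of -51.7 kcal/mol.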